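`O=[C:8]=[CH:7]F.CC(C)[CH:3]=[O:9]`

A fluorine atom and a hydrogen atom sit on C7 of the ketene `O=[C:8]=[CH:7]F`. C7 is doubly bonded to C8, the central ketene carbon, and C8 carries a terminal oxygen atom through a second double bond, with no other substituent. On the other partner, the aldehyde `CC(C)[CH:3]=[O:9]`, the carbonyl carbon C3 bears one hydrogen atom and an isopropyl group, and its double bond runs to O9. The branching carbon of the isopropyl group stands directly next to C3, and two methyl groups sit on that branching carbon. Neither partner carries a formal charge. The step as drawn is `O=[C:8]=[CH:7]F.CC(C)[CH:3]=[O:9]>>CC(C)[C@H:3]1[C@@H:7](F)[C:8](=O)[O:9]1`. The step drawn here, read from left to right, is a [2+2] cycloaddition of a ketene with a carbonyl compound to a beta-lactone. Four atoms carry the change: C7 and C8 from the ketene, C3 and O9 from the aldehyde. Two bonds form, and each joins one partner to the other. C7-C3 is a new bond between the fluorine-bearing carbon and the aldehyde carbon. C8-O9 is a new bond between the central ketene carbon and the aldehyde oxygen. C7-C8 drops to a single bond, and C3-O9 drops to a single bond. The terminal oxygen atom keeps its double bond to C8 and becomes the carbonyl oxygen of the product `CC(C)[C@H:3]1[C@@H:7](F)[C:8](=O)[O:9]1`. Every atom of the two partners reappears in this one product. Reading round the product leads from C3 to C7, on to C8, on to O9 and back to C3, a ring of four atoms. In that ring, C7 bears the fluorine atom and its hydrogen atom and stands between C3 and C8. C3 bears the isopropyl group and its hydrogen atom and stands between C7 and O9. C8 is the carbonyl carbon and stands between C7 and the ring oxygen O9. The fluorine atom and the isopropyl group therefore sit on neighbouring ring carbons, and C3 and C7 are the two stereocentres, each drawn with a defined configuration. At B3LYP-D3(BJ)/def2-SVP in the gas phase: electronic energies, counted from the complex of the two partners; a bond's progress is the share made of its change in Wiberg bond order between the path's two ends. The step has a barrier of 19.7 kcal/mol and a reaction energy of -37.4 kcal/mol. The saddle point in numbers: C7-C3 2.46 Å (bond order 0.32) and C8-O9 1.55 Å (bond order 0.67). The 342 steps of its class, computed alike, have a median of 34% for how far the two forming bonds have come at the saddle point, and eight of ten lie between 29% and 41%; here it is 48% on the mean: this step lies over the upper end of that span. Up to a reaction energy of -30.7 kcal/mol, their median, these steps make up the more downhill half, with saddle points at a median of 32%; the other half at 36%: 4 points apart, the more downhill half the less far along, but step by step the tie is weak (a correlation of +0.33 between reaction energy and progress; under +0.50): in this class the two halves do not part clearly; this step is of the more downhill half. Its class beside two others computed alike, in the order of their median reaction energies; each gives that median and the median of how far the bonds have come at the saddle points: 118 steps of the kind a 1,3-dipolar cycloaddition of a nitrile oxide to an alkyne: -76.2 kcal/mol, 18%; this step's own class, 342 steps: -30.7 kcal/mol, 34%; 284 steps of the kind a four-electron ring opening of a 1-azetine: -6.2 kcal/mol, 46%. Eight of ten or more of the steps of this step's class keep within 7 points of its median; allow for as much on a next step of the class.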